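In the azide `N#CC[N:4]=[N+:9]=[N-:1]`, N4 is the substituted end of the three-nitrogen chain and bears a cyanomethyl group, N9 stands in the middle, and N1 is the free terminus. In the alkyne `[CH:8]#[C:2]Cc1ccc(C(C)=O)cc1`, C8 bears only hydrogen, whereas C2 bears a methylene group that links the triple bond to a benzene ring with an acetyl group para to that link. The step as drawn is `N#CC[N:4]=[N+:9]=[N-:1].CC(=O)c1ccc(C[C:2]#[CH:8])cc1>>CC(=O)c1ccc(C[c:2]2[n:4](CC#N)[n:9][n:1][cH:8]2)cc1`. As drawn, from left to right, this step is a 1,3-dipolar cycloaddition of an azide to an alkyne. N4-C2 and N1-C8 form and close a five-membered ring, the triazole of `CC(=O)c1ccc(C[c:2]2[cH:8][n:1][n:9][n:4]2CC#N)cc1`, in which the cyanomethyl-bearing N4 stands next to C2.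

From the structures, the forecaster reasoned that the cyanomethyl group would lower the orbitals of the azide and help the addition a little. The forecaster judged that the alkyne would be activated by nothing beyond its benzyl group. It reasoned that the methylene would insulate the acetyl-bearing ring from the triple bond. The forecaster expected an uncatalysed addition without strong polarization on either partner to be slow at room temperature. The forecaster reasoned that two new sigma bonds would replace a pi bond of each partner. It expected the triazole product to gain aromatic stabilization on top of that.

Before any number enters, the terms need fixing: unless something else is named, barriers are counted from the complex of the two partners and given in electronic energy, in the gas phase, at ωB97M-V/def2-TZVP//B3LYP-D3(BJ)/def2-SVP. What the calculation supplies for this saddle point is a barrier of 23.6 kcal/mol in electronic energy above the complex of the two partners at ωB97M-V/def2-TZVP//B3LYP-D3(BJ)/def2-SVP in the gas phase. For that quantity, the blind forecast of 25.0 kcal/mol for the barrier in electronic energy above the complex of the two partners at ωB97M-V/def2-TZVP//B3LYP-D3(BJ)/def2-SVP in the gas phase proved 1.4 kcal/mol too high, which counts as a hit.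

Other levels can be applied to the same structures. Keeping the structures of the saddle point and of the minima on both sides as B3LYP-D3(BJ)/def2-SVP gave them, the barrier in electronic energy above the complex of the two partners in the gas phase is 18.7 kcal/mol at B3LYP-D3(BJ)/def2-SVP, 17.9 kcal/mol at B3LYP/6-31G(d), 24.7 kcal/mol at M06-2X/6-311+G(d,p), 18.3 kcal/mol at PBE0-D3(BJ)/def2-SVP and 23.6 kcal/mol at ωB97M-V/def2-TZVP. Each of these values can then be read against the level that supplied the geometries. First, with B3LYP-D3(BJ)/def2-SVP as the reference, B3LYP/6-31G(d)//B3LYP-D3(BJ)/def2-SVP moves the barrier, counted from the complex of the two partners, by no more than 0.8 kcal/mol, in electronic energy in the gas phase: the two values count as about the same. Next, with B3LYP-D3(BJ)/def2-SVP as the reference, PBE0-D3(BJ)/def2-SVP//B3LYP-D3(BJ)/def2-SVP moves the barrier, counted from the complex of the two partners, by no more than 0.4 kcal/mol, in electronic energy in the gas phase: the two values count as about the same. Then, with B3LYP-D3(BJ)/def2-SVP as the reference, M06-2X/6-311+G(d,p)//B3LYP-D3(BJ)/def2-SVP gives a barrier, counted from the complex of the two partners, that is 6.0 kcal/mol higher, in electronic energy in the gas phase.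

The last thing to vary is the medium, and four continuum treatments are at hand. One solvent comes in two treatments: at B3LYP-D3(BJ)/def2-SVP, in electronic energy, a conductor-like polarizable continuum model of acetonitrile in place of the gas phase raises the barrier, counted from the complex of the two partners, by 1.1 kcal/mol; at B3LYP-D3(BJ)/def2-SVP, in electronic energy, the SMD (solvation model based on density) continuum model of acetonitrile in place of the gas phase moves the barrier, counted from the complex of the two partners, by 0.6 kcal/mol: the two values count as about the same. The second solvent likewise comes in two: at B3LYP-D3(BJ)/def2-SVP, in electronic energy, a conductor-like polarizable continuum model of toluene in place of the gas phase moves the barrier, counted from the complex of the two partners, by 0.6 kcal/mol: the two values count as about the same; at B3LYP-D3(BJ)/def2-SVP, in electronic energy, the SMD (solvation model based on density) continuum model of toluene in place of the gas phase moves the barrier, counted from the complex of the two partners, by 0.3 kcal/mol: the two values count as about the same.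

The step leads on to the triazole. The path ends with a -68.6 kcal/mol reaction energy in electronic energy between the minima at the two ends of the path at B3LYP-D3(BJ)/def2-SVP in the gas phase. The step comes to a -69.3 kcal/mol reaction energy in electronic energy between the minima at the two ends of the path at ωB97M-V/def2-TZVP//B3LYP-D3(BJ)/def2-SVP in the gas phase. The blind forecast of -58.0 kcal/mol for the reaction energy in electronic energy between the minima at the two ends of the path at ωB97M-V/def2-TZVP//B3LYP-D3(BJ)/def2-SVP in the gas phase proved 11.3 kcal/mol too high.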